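`CS(=O)(=O)[C:8](C)=[CH2:10].C[C:9](=[O:1])[O:4][OH:6]>>CS(=O)(=O)[C@:8]1(C)[CH2:10][O:6]1.C[C:9]([OH:1])=[O:4]`

`CS(=O)(=O)[C:8](C)=[CH2:10].FC(F)(F)[C:9](=[O:1])[O:4][OH:6]>>CS(=O)(=O)[C@@:8]1(C)[CH2:10][O:6]1.FC(F)(F)[C:9]([OH:1])=[O:4]`

Taken from left to right as drawn, the one reaction is an epoxidation of an alkene by a peracid (the Prilezhaev reaction) and so is the other.

Both reactions start from the same alkene, in which C8 carries a methyl group and a methylsulfonyl group and C10 is a methylene end. Its partner in each is a peracid, in which C9 bears the double-bonded O1 and is joined through O4 to O6, and O6 carries H6. On the right-hand side of each reaction stand an epoxide and a carboxylic acid. The epoxide is a three-membered ring of two carbons and one oxygen. Its ring atoms are C8, C10 and O6, and O6, bonded to O4 on the left-hand side, belongs to the ring on the right-hand side. The bonds C10-O6, C8-O6 and H6-O1 are new on the right-hand side, while O6-H6 and O6-O4 are lost. C10-C8 drops to a single bond, C9-O1 drops to a single bond and O4-C9 rises to a double bond. The one group that is changed is the group on C9: the methyl member has a methyl group there, the trifluoromethyl member a trifluoromethyl group. On the left-hand side it sits on C9 of the peracid, an atom whose bonds change, and two atoms, C9 and O4, separate it from O6. The epoxide of either member lacks this group; on the right-hand side it sits on C9 of the acid, beside O1 and O4.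

Reaction energies are ranked with their signs, the more negative being the lower, and not ranked at 1.0 kcal/mol or less apart; the four reaction energies are electronic energies, computed at B3LYP-D3(BJ)/def2-SVP; the same structures, those optimised in the gas phase, are used in both media; for both members the reaction energy is taken between the separate, relaxed molecules of the two sides, right-hand side less left-hand side.

In the gas phase the methyl member shows a reaction energy of -48.7 kcal/mol, the trifluoromethyl member one of -52.2 kcal/mol: the trifluoromethyl member is lower in reaction energy by 3.5 kcal/mol.

The methyl member's reaction energy in a conductor-like polarizable continuum model of toluene amounts to -49.3 kcal/mol, the trifluoromethyl member's to -53.6 kcal/mol; the difference comes to 4.3 kcal/mol, and the lower value belongs to the trifluoromethyl member.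

The difference, the trifluoromethyl member's reaction energy less the methyl member's, is what a formal exchange would cost or give: the trifluoromethyl member's reaction forwards together with the methyl member's backwards.

Between the gas phase and the conductor-like model of toluene the shifts in reaction energy are -0.6 kcal/mol for the methyl member, -1.4 kcal/mol for the trifluoromethyl member; the difference was -3.5 kcal/mol and becomes -4.3 kcal/mol: a change of 0.8 kcal/mol.

From 412 reactions of this class 570 pairs were formed and counted: the median sizes are 1.5 kcal/mol for the shift of a reaction energy and 0.2 kcal/mol for the change of a difference; in eight pairs out of ten the change stays at 0.5 kcal/mol or less; for the 314 pairs that can be ranked in the gas phase, the ranking in the conductor-like model of toluene is the same in 302, reversed in none and too close to call in 12; this pair is part of that count.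

For a pair of the class that was not counted, the difference in the gas phase serves as the estimate in the conductor-like model of toluene, to within 0.5 kcal/mol eight times out of ten; the ranking is kept in 302 of 314 ranked pairs; for a single reaction energy the median shift is 1.5 kcal/mol, two times the difference's 0.2 kcal/mol or more; the 0.5 kcal/mol reflects how the differences scatter, not how accurate the continuum model is.

For this pair the rule is off by 0.8 kcal/mol, a miss outside the 0.5 kcal/mol that covers eight pairs in ten; and the trifluoromethyl member keeps the lower reaction energy from the gas phase to the conductor-like model of toluene.

How often such an estimate holds was counted on some computed cases of the class; for further cases it may hold less often.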